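Question: how high is the barrier of the step between propene and formamidine at two levels of calculation, where does it stand among the steps of its class, and what allowance does that give for a next step of the class?

In the drawn reaction, `C[CH:1]=[CH2:5].[H]/N=[CH:3]\[NH2:2]>>[H]/N=[CH:3]\[CH2:5][CH:1](C)[NH2:2]`, a methyl group and one hydrogen sit on C1 of propene, and C5 is its methylene end, joined to C1 by the double bond; C3 of formamidine carries one hydrogen, the amino nitrogen N2 and a doubly bonded nitrogen with its own hydrogen. A carbon-carbon bond forms, a carbon-nitrogen bond forms, a carbon-nitrogen bond breaks and a carbon-carbon double bond becomes a single bond: this pattern the step shares with the other members of its class, steps that start from two molecules, all from a public data set, all recomputed alike. The sorting looks at the changing bonds and at which of them share an atom, at nothing beyond in the molecules; the members hold up to 10 non-hydrogen atoms.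

The amino nitrogen N2 passes from C3 to C1: N2-C3 breaks and C1-N2 forms. C5-C3 forms between the methylene end of propene and the carbon of formamidine, and C1-C5 drops to a single bond. At the saddle point C1, C5, C3 and N2 make up a ring of four atoms. The product is an open chain: C1 now bears an amino group beside its methyl group, and C3 bears C5 where N2 stood.

Geometries from B3LYP-D3(BJ)/def2-SVP; on them electronic energies in the gas phase, barriers from the separated molecules. The barrier of this step: 57.8 kcal/mol at B3LYP-D3(BJ)/def2-SVP; 61.5 kcal/mol at ωB97M-V/def2-TZVP; the move, +3.7 kcal/mol. Its class, 217 steps computed alike, has a median of +3.7 kcal/mol for that change, with eight of ten from +2.1 kcal/mol to +5.5 kcal/mol: this step lies inside that span. For a next step computed alike expect the barrier at ωB97M-V/def2-TZVP within 1.8 kcal/mol of its barrier at B3LYP-D3(BJ)/def2-SVP plus the class's median: the sum lay that near in eight of ten or more of the steps counted. This step's own barriers, 57.8 kcal/mol at B3LYP-D3(BJ)/def2-SVP and 61.5 kcal/mol at ωB97M-V/def2-TZVP, differ by 3.7 kcal/mol; the class's median added gives a sum of 61.5 kcal/mol, 0.0 kcal/mol away: within the allowance. This step belongs to the 217 steps counted.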